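Notes to self on one step, drawn with its labels: `COc1ccc(/[CH:4]=[CH:8]\[CH2:6][O:2][CH:9]=[CH2:5])cc1>>COc1ccc([C@@H:4]([CH2:5][CH:9]=[O:2])[CH:8]=[CH2:6])cc1`.

The forecaster thought at once of a single pericyclic shift through a six-membered cyclic array. The step drawn here, read from left to right, is a Claisen-type [3,3]-sigmatropic rearrangement of an allyl vinyl or allyl aryl ether, sulfide or amine.

Reading the drawing atom by atom: a para-methoxyphenyl group stands on C4, and C4 is doubly bonded to C8, with the aryl group and C6 cis across that double bond. C6 is a methylene joined to O2, and O2 carries the vinyl unit C9 and C5. The reacting atoms are C5, C9, O2, C6, C8 and C4, a ring of six atoms. C5-C4 forms between the vinyl end and the aryl-bearing carbon, and O2-C6 breaks. In the drawn product C9-O2 rises to a double bond, which gives the aldehyde, and C6-C8 rises to a double bond, which gives a terminal vinyl group. C5-C9 drops to a single bond, and so does C8-C4.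

The forecaster reasoned that the aryl group on C4 would stabilise radical or cationic character developing at that carbon. It reasoned that the methoxy substituent would enhance this and lower the barrier relative to an unsubstituted allyl vinyl ether. The cis double bond should push the other way by giving the aryl group an awkward position in the cyclic array. The boat was expected to cost more than a chair, with eclipsing and with the forming and breaking bonds less well aligned. The forecaster concluded that the barrier would land noticeably above the chair value.

For the lengths, the forecaster pictured a transition state with O2-C6 clearly stretched and C5-C4 still long. The conjugating aryl group should make the structure more dissociative and lengthen both distances slightly. On the position, the forecaster reasoned that bond breaking would have come a good way while bond formation stayed incomplete, and that a boat would tend to be a bit later than a chair. It concluded that the transition state would be central.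

Now the calculation. The setting, unless another is named: electronic energy, ωB97M-V/def2-TZVP//B3LYP-D3(BJ)/def2-SVP, the gas phase, with a barrier measured from the reactant at its lowest located minimum. The path computed for this step runs through the boat saddle point, though the chair is lower in energy.

How high is the step? It comes out as a barrier of 40.4 kcal/mol at ωB97M-V/def2-TZVP//B3LYP-D3(BJ)/def2-SVP in the gas phase, in electronic energy, above the reactant at its lowest located minimum. The blind forecast of 31.0 kcal/mol for the barrier in electronic energy above the reactant at its lowest located minimum at ωB97M-V/def2-TZVP//B3LYP-D3(BJ)/def2-SVP in the gas phase turned out 9.4 kcal/mol too low. Over the whole step there is a -14.5 kcal/mol reaction energy at ωB97M-V/def2-TZVP//B3LYP-D3(BJ)/def2-SVP in the gas phase, in electronic energy, between the reactant and the product, each at its lowest located minimum.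

Geometry next. For the bond that breaks, the calculation has O2-C6 at 1.42 Å at the reactant end of the path and O2-C6 at 2.06 Å at the transition state. The forecast of 2.05 Å for O2-C6 turned out 0.01 Å too short, which counts as a hit. For the bond that forms, the optimised structures have C5-C4 at 1.54 Å at the product end of the path and C5-C4 at 2.52 Å at the transition state. The forecast of 2.30 Å for C5-C4 turned out 0.22 Å too short.

By bond order is meant the Wiberg bond order in the IAO basis, by charge the IAO charge, at B3LYP-D3(BJ)/def2-SVP. Charge at the breaking bond comes now. The oxygen end has O2 with a charge of -0.33 e at the reactant end of the path and O2 with a charge of -0.43 e at the transition state. The carbon end has C6 with a charge of -0.05 e at the reactant end of the path and C6 with a charge of -0.15 e at the transition state.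

How far have the bonds come at the saddle point? The optimised structure carries a bond order of 0.25 for C5-C4 and a bond order of 0.32 for O2-C6. In the vinyl part of the ring it carries a bond order of 1.44 for C9-O2 and a bond order of 1.51 for C5-C9. In the allyl part it carries a bond order of 1.48 for C6-C8 and a bond order of 1.44 for C8-C4. C5-C4 stands at 26% of its change in bond order, and O2-C6 stands at 66% of its change in bond order. On average the two forming and breaking bonds stand at 46% of their change in bond order. O2-C6 is further along than C5-C4 at the transition state. The path has a single stage. Concerning the position on the path, the blind forecast that the transition state would be central holds: the transition state is central.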